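`CC(=O)[N-:6]/[N+:5](C)=[N:1]/C(F)(F)F.C[CH:4]=[CH2:2]>>CC(=O)[N:6]1[N:5](C)[N:1](C(F)(F)F)[C@@H:4](C)[CH2:2]1`

`CC/[N:1]=[N+:5](\C)[N-:6]C(C)=O.C[CH:4]=[CH2:2]>>CC[N:1]1[N:5](C)[N:6](C(C)=O)[CH2:2][C@@H:4]1C`

One class holds both reactions shown: taken from left to right as drawn, either one is a 1,3-dipolar cycloaddition of an azimine to an alkene.

In both the trifluoromethyl member and the ethyl member, the left-hand side holds the same alkene, propene, whose double bond joins C4, which carries a methyl group, to the terminal carbon C2. The other molecule on that side contains a chain of three nitrogen atoms, N1, N5 and N6. The middle atom N5 carries a methyl group and a formal positive charge and is double-bonded to N1; N6 is singly bonded to N5 and carries an acetyl group and a formal negative charge. The right-hand side of each reaction is one neutral molecule with a saturated ring of five atoms, in the sequence N1, N5, N6, C2, C4. Two bonds form: N1-C4 and N6-C2. The double bonds N1-N5 and C4-C2 are gone: each drops to a single bond. The formal charges on N5 and N6 are gone as well. The one group that is changed sits on N1: the trifluoromethyl group in the trifluoromethyl member, the ethyl group in the ethyl member. On the left-hand side it is attached directly to N1, an atom of the N1-N5 double bond; on the right-hand side it stands on the same atom, now a ring atom that holds the new bond to C4.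

Reaction energies are ranked with their signs, the more negative being the lower, and not ranked at 1.0 kcal/mol or less apart; the same structures, optimised at B3LYP-D3(BJ)/def2-SVP, are used for both kinds of energy, and the harmonic frequencies come from that level; what is compared throughout is the reaction energy at B3LYP-D3(BJ)/def2-SVP in the gas phase; for both members the reaction energy is taken between the separate, relaxed molecules of the two sides, right-hand side less left-hand side; the conditions behind a free energy are an ideal gas at 1 atm for each molecule, and 298.15 K; two molecules end as one in both reactions: translation and rotation are given up for vibration, a loss of entropy that the free energy counts and the electronic energy does not.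

In electronic energy the reaction energy of the trifluoromethyl member is -53.8 kcal/mol and that of the ethyl member -49.0 kcal/mol: a difference of 4.8 kcal/mol, and the trifluoromethyl member lies lower.

In free energy, -34.6 kcal/mol is computed as the reaction energy of the trifluoromethyl member, -29.9 kcal/mol as that of the ethyl member: the trifluoromethyl member is lower in reaction energy by 4.7 kcal/mol.

The difference, the ethyl member's reaction energy less the trifluoromethyl member's, is what a formal exchange would cost or give: the ethyl member's reaction forwards together with the trifluoromethyl member's backwards.

As the kind of energy changes, the trifluoromethyl member's reaction energy shifts by +19.2 kcal/mol, the ethyl member's by +19.1 kcal/mol; the difference was +4.8 kcal/mol and becomes +4.7 kcal/mol: a change of 0.1 kcal/mol.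

In this class, where 300 pairs of 222 reactions are counted, one reaction energy shifts by 19.1 kcal/mol and a pair's difference by 0.6 kcal/mol (median sizes); in eight pairs out of ten the difference changes by 1.0 kcal/mol at most; for the 235 pairs that can be ranked in electronic energy, the ranking in free energy is the same in 219, reversed in none and too close to call in 16; this pair was itself counted for the class.

On a further pair from this class, no correction is applied: the difference in electronic energy is taken over in free energy, and eight times out of ten that misses by 1.0 kcal/mol or less; the ranking is kept in 219 of 235 ranked pairs; single reaction energies are shifted at least twice as much, 19.1 kcal/mol against 0.6 kcal/mol in the median; the accuracy of the harmonic treatment is not what these counts test.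

Carried over unchanged, this pair's difference would be off by 0.1 kcal/mol, within the 1.0 kcal/mol allowed; in electronic energy as in free energy, the lower reaction energy belongs to the trifluoromethyl member.

How often such an estimate holds was counted on some computed cases of the class; for further cases it may hold less often.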